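Bonds form and break at the metal in this step: `[Pd:5](<-[P:3](C(C)(C)C)(c1c(-c2ccccc2)cccc1)C(C)(C)C)([Cl:2])[C@H:1](C(=O)OC)[CH2:4]c1cccc(c1-c1c([nH]c2nn(c(N)c2c1)C)=O)Cl>>[PdH:5]<-1(<-[P:3](C(C)(C)C)(c2c(-c3ccccc3)cccc2)C(C)(C)C)(<-[CH:1](C(=O)OC)=[CH:4]1c1cccc(c1-c1cc2c(nn(C)c2N)[nH]c1=O)Cl)[Cl:2]`. By the drawing, Pd5-H4 forms, and C4-H4 breaks; C4 joins Pd5 as part of the bound alkene. The drawing shows a beta-hydride elimination at palladium. In the starting complex Pd5 carries a biphenylyl di-tert-butylphosphine and chloride. The neural network potential OrbMol v2 gave both energies and geometries. The third atom drawn on Pd5 is C1, a carbon carrying a methyl ester and one hydrogen. C1 is bonded to C4, a methylene carbon bearing H4 and a benzene ring. That ring holds a chlorine on one carbon meta to its point of attachment. On the carbon between those two positions it holds a six-membered lactam ring, joined through the carbon next to the carbonyl group. The lactam ring is fused to a five-membered pyrazole ring, which carries a methyl group on nitrogen and an amino group on the neighbouring carbon. The drawing places this whole aromatic arm on C4, away from the metal.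

What holds H4 before it moves? The drawing leaves it out, but at the start H4 and C4 are already held by Pd5, an agostic contact. Which atoms face each other across the metal, and does that arrangement change along the way? On Pd5, C1 lies opposite P3 at the start and the former H4 opposite Cl2 at the end, and no rearranged form was calculated. On which sides of the C1-C4 link do the ester and the aryl ring come to rest? The bound alkene ends with its two groups on opposite sides of the double bond.

How far has H4 travelled at the top? C4-H4 runs from 1.24 Å at the outset to 1.66 Å at the top. Pd5-H4 runs from 1.55 Å at the top to 1.52 Å at the finish. Does the metal keep its hold on both carbons of the forming alkene? At the outset Pd5-C4 is 2.25 Å, at the top 2.22 Å. Pd5-C1 goes from 2.05 Å through 2.15 Å at the top to 2.29 Å. How does the link between those carbons respond? At the top C1-C4 measures 1.41 Å; it is 1.48 Å at the outset and 1.37 Å at the finish. Do the phosphine and the chloride stay in place on the metal? Pd5-P3 is 2.38 Å at the outset, 2.33 Å at the top and 2.29 Å at the finish. Pd5-Cl2 goes from 2.32 Å at the outset to 2.37 Å at the top and to 2.40 Å at the finish.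

The energies belong to these same three points. OrbMol v2 aims to copy ωB97M-V/def2-TZVPD, and a small network trained at this level on similar steps corrected its electronic energies. Zero-point energy is missing from the electronic energies, and a hydrogen moves in this step. Numbers mean gas-phase electronic energy, counted from the first minimum. The path from the outset to the top carries a 2.6 kcal/mol barrier. One initial conformer lies behind the barrier. The end minus the start is -0.4 kcal/mol, too little to call one the lower. In one direction, forward or back, the barrier is near the error of the method. Only this step of the cycle was computed.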